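The forecaster had before it the two drawn structures, the list of bonds that change, and the level and medium at which the answer would be given. No geometry of the saddle point, no energy and no bond order was available to it. The reactant is `C=[C:9](C)[C:6](=[O:2])[CH:3]=[C:4](N)N`, and the product is `C=[C:9](C)[C:4](N)(N)[CH:3]=[C:6]=[O:2]`. Read off these drawings, the isopropenyl carbon C9 is attached to the carbonyl carbon C6 at the start and to C4 at the end. C4 carries the two amino groups throughout. The bond C6-C9 breaks, and the bond C4-C9 forms. C3 bridges C4 and C6, so the reacting atoms C9, C6, C3 and C4 close a ring of four atoms at the transition state. In the product C6 is the central carbon of a ketene unit, and C4 has become a saturated carbon.

The forecaster reasoned that this is a shift of a carbon group across a three-carbon chain, a type of migration that it judged to be electronically disfavoured. It reasoned that the push of the two amino groups and the pull of the carbonyl oxygen would not be enough to offset this. The barrier was therefore expected to lie above those of ordinary pericyclic steps. The forecaster thought that the two amino groups could support positive charge at C4 only while the reactant's conjugated arrangement persisted. It thought that the isopropenyl group would lend C9 only some allyl-type support, but even that is mistaken, since C9 is vinylic, not allylic. The forecaster argued that the product gives up a conjugated system for a ketene and a saturated diamino carbon. From this it inferred that the saddle point should lie late on the path. The new bond to C9 was accordingly expected to be already rather short there, and the old bond to C9 was expected to be well stretched.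

Now to the geometry that the calculation gives. According to it, the path runs in one stage. At the saddle point it places C4-C9 at 2.08 Å and C6-C9 at 2.01 Å at the transition state. For reference, the calculation gives a C6-C9 distance of 1.52 Å at the reactant end of the path, and it gives a C4-C9 distance of 1.55 Å at the product end of the path.

How far the bonding has changed is a separate question from the distances. On the conventions, the charges are IAO charges and the bond orders are of Wiberg's kind, in the IAO basis, at B3LYP-D3(BJ)/def2-SVP. The calculation gives a bond order of 0.41 for C4-C9 at the transition state and a bond order of 0.38 for C6-C9. Within the chain it gives a bond order of 1.56 for C6-C3 and a bond order of 1.02 for C4-C3. As a measure of overall position, on average the two forming and breaking bonds stand at 52% of their change in bond order.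

The height of the saddle point remains. On the conventions for energies, energies are given in electronic energy at ωB97M-V/def2-TZVP//B3LYP-D3(BJ)/def2-SVP in the gas phase, unless something else is named, and a barrier is counted from the minimum at the reactant end of the path. The calculation gives a 65.3 kcal/mol barrier in electronic energy above the minimum at the reactant end of the path at ωB97M-V/def2-TZVP//B3LYP-D3(BJ)/def2-SVP in the gas phase. It also gives a reaction energy of 22.2 kcal/mol in electronic energy between the minima at the two ends of the path at ωB97M-V/def2-TZVP//B3LYP-D3(BJ)/def2-SVP in the gas phase.

The verdicts can now be taken item by item. On the forming bond, the blind forecast of 2.10 Å for C4-C9 at the transition state came out 0.02 Å too long, which counts as a hit. On the breaking bond, the forecast of 2.20 Å for C6-C9 came out 0.19 Å too long. On the position of the saddle point, the blind forecast that the transition state would be late does not hold: the saddle point is central. On the barrier, the blind forecast of 44.0 kcal/mol for the barrier in electronic energy above the minimum at the reactant end of the path at ωB97M-V/def2-TZVP//B3LYP-D3(BJ)/def2-SVP in the gas phase came out 21.3 kcal/mol too low.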